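How high is the barrier for this step? The answer begins with the drawing: `[Au+:1]<-1(<-[P:2](C(C)C)(C(C)C)C(C)C)<-[CH:5]#[C:6]1CN[C:4](=[O:3])c1c([OH:7])cc(cc1)NC(=S)NCc1ccccc1>>[Au:1](<-[P:2](C(C)C)(C(C)C)C(C)C)/[CH:5]=[C:6]1\C[NH+]=[C:4]([O:3]1)c1ccc(cc1[OH:7])NC(=S)NCc1ccccc1`. The step is the closure of a five-membered ring by an amide oxygen on a gold-bound alkyne. As drawn, C6-O3 forms, and Au1-C6 breaks. In the starting complex Au1 carries triisopropylphosphine; the complex is a cation with one charge, taken without a counterion. The ring at the finish holds C4, O3, C6, the methylene carbon and the nitrogen. OrbMol v2 (a neural network potential) provided both geometries and energies. The benzene ring on C4 carries a hydroxyl group ortho to C4 and a benzyl thiourea nitrogen para to it.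

The forecaster saw the structures, the type of step, the method and a remark on the start, but no number. The forecaster reasoned that the phosphine gave gold a good deal of electron density and activated the alkyne only moderately, yet left a cationic centre with a strong pull on carbon, and that the bulk of this ligand had little direct effect on the attack of O3. Attack at C6 suited the short tether, it judged, and it pictured the alkyne slipping toward C5 until gold held a vinyl carbon there, with gold leaving C6 and the carbon chain bending. The amide, it noted, needed little reorganisation to bring O3 within reach. The para nitrogen donor on the aryl group, it argued, made the oxygen more nucleophilic and stabilised the charge developing on the oxazolinium ring. Against that it set the hydrogen bond from the ortho hydroxyl group to O3, which stabilised the start and tempered the attack a little, though it could persist throughout. Charge was only moving from the metal fragment to the ring, it concluded, and the step looked easy and exothermic, with an early-to-middle saddle point.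

Turning to the calculation, C6-O3 is 2.13 Å at the top and 1.46 Å at the finish. Au1-C6 measures 2.70 Å at the top, against 2.35 Å at the outset and 3.01 Å at the finish. Au1-C5 passes from 2.26 Å at the outset to 2.13 Å at the top and to 2.06 Å at the finish. The angle Au1-C5-C6 runs from 79° at the outset to 103° at the top and to 125° at the finish. C5-C6 runs from 1.22 Å through 1.24 Å at the top to 1.31 Å; O3-C4 runs from 1.24 Å through 1.25 Å at the top to 1.31 Å. At the top the angle P2-Au1-C5 is 175°, at the finish 178°. OrbMol v2 approximates ωB97M-V/def2-TZVPD, and a small network trained at this level on like steps corrected its electronic energies. The contact H7···O3 passes from 1.7 Å through 1.8 Å at the top to 1.9 Å. Energies are gas-phase electronic energy, counted from the starting form. The calculation places a saddle point 17.5 kcal/mol above the start. One initial conformer lies behind the barrier. End minus start comes to 0.8 kcal/mol, and the two count as level.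

The verdicts run as follows. For the barrier the forecast stood at 10.0 kcal/mol, 7.5 kcal/mol too low. On C6-O3 at the saddle point the forecaster said 2.05 Å, which is 0.08 Å too short. For Au1-C6 at the saddle the forecast stood at 2.75 Å, 0.05 Å too long.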